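What could the forecaster see? The structures, the bonds that change, the level and the medium. What could it not see? Any number from the calculation.

The reaction as drawn is `[H]/N=C/[C:5](C)([N:1]=[C:3]=N)[CH2:9]C>>[H]\N=[C:3](/[N:1]=[C:5](C)\C=N\[H])[CH2:9]C`.

The drawing shows C5 as a quaternary carbon. It bears a methyl group, an imine carbon, N1 and the ethyl group, which is attached through C9. N1 is doubly bonded to C3, and C3 carries a second double bond to a terminal nitrogen. Four changes can be read off: C9-C5 breaks, C9-C3 forms, C5-N1 rises to a double bond and C3-N1 drops to a single bond. The ethyl group thus moves from C5 to C3, and N1 stays bonded to both.

The forecaster reasoned that the shift would have to pass through a four-membered cyclic arrangement of C9, C5, N1 and C3. It reasoned that C9 would be partly bonded to two centres at once. The forecaster argued that an alkyl group would offer no lone pair or pi system to ease that bridging geometry. The forecaster expected the methyl and imine groups on C5 to help a little. The forecaster judged the shift intrinsically costly. It argued that the bridging carbon would force both partial bonds to be comparably long. It expected the breaking bond C9-C5 to be the shorter of the two, with the transition state central.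

What has to be known about the bonds? Each one's length at the top of the path, set against its length at the end where it is a whole bond. Start with the bond that has to go. The calculation has C9-C5 measuring 1.55 Å at the reactant end of the path. How far has it stretched at the top of the climb? The optimised structure has C9-C5 measuring 2.42 Å at the transition state. The forecast of 2.05 Å for C9-C5 came out 0.37 Å too short.

And the bond that has to form? The path ends with C9-C3 measuring 1.51 Å at the product end of the path, and the optimised structure shows C9-C3 measuring 2.19 Å at the transition state. The forecast of 2.20 Å for C9-C3 came out 0.01 Å too long, which counts as a hit. Side by side, C9-C5 at the transition state, 2.42 Å, is longer than C9-C3, 2.19 Å. The blind forecast that C9-C5 would be the shorter partial bond does not hold.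

Lengths leave a question open: how much of each bond is present at that point? By bond order is meant the Wiberg bond order in the IAO basis, by charge the IAO charge, at B3LYP-D3(BJ)/def2-SVP. The calculation assigns a C9-C3 bond order of 0.38 at the transition state and a C9-C5 bond order of 0.26. The two bonds to N1 carry a C5-N1 bond order of 1.26 and a C3-N1 bond order of 1.52.

How far along does that put each change? C9-C3 has covered 38% of the way to its product bond order, and C9-C5 has covered 74% of the way to its product bond order. On average the two forming and breaking bonds stand at 56% of their change in bond order. At the transition state, C9-C3 is less advanced than C9-C5. The blind forecast that the transition state would be central holds: the transition state is central.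

Is there a resting point on the way? The path runs in one stage.

What happens to the charges on the three carbons involved? The calculation has C9 with a charge of -0.24 e at the reactant end of the path, C5 with a charge of 0.14 e and C3 with a charge of 0.32 e. Then comes C9 with a charge of -0.36 e at the transition state, with C5 with a charge of 0.26 e and C3 with a charge of 0.30 e.

What remains is the cost. Unless something else is named, an energy here is an electronic energy at ωB97M-V/def2-TZVP on geometries from B3LYP-D3(BJ)/def2-SVP in the gas phase, and a barrier is counted from the minimum at the reactant end of the path. For the two ends, the calculation has a reaction energy in electronic energy between the minima at the two ends of the path at ωB97M-V/def2-TZVP//B3LYP-D3(BJ)/def2-SVP in the gas phase that comes to -1.5 kcal/mol.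

And how high is the climb itself? The step carries a 91.0 kcal/mol barrier in electronic energy above the minimum at the reactant end of the path at ωB97M-V/def2-TZVP//B3LYP-D3(BJ)/def2-SVP in the gas phase. The blind forecast of 42.0 kcal/mol for the barrier in electronic energy above the minimum at the reactant end of the path at ωB97M-V/def2-TZVP//B3LYP-D3(BJ)/def2-SVP in the gas phase came out 49.0 kcal/mol too low.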